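`C1C[N:9]=[CH:1]O1`

The ring carbon C1 carries the hydrogen H1, is bonded to the ring oxygen and is joined by a double bond to the ring nitrogen N9. N9 bears no hydrogen and has a methylene group as its other neighbour. A second methylene group links that one to the oxygen, and the reactant `[CH:1]1=[N:9]CCO1` is a five-membered ring of C1, N9, two methylene carbons and one oxygen. The step as drawn is `C1C[N:9]=[CH:1]O1>>C1C[NH:9][C-:1]=[O+]1`. Reactant and product hold the same atoms, so the step is an isomerisation in which nothing enters or leaves. H1 moves from C1 to N9: N9-H1 forms, C1-H1 breaks and N9-C1 drops to a single bond. The product `[C-:1]1=[O+]CC[NH:9]1` has a hydrogen on N9 and none on C1, and it is drawn with a formal negative charge on C1 and a formal positive charge on the ring oxygen, the two joined by a double bond. At the transition state C1, N9 and H1 form a ring of three atoms.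

From these structures one would expect a carbene on the product side, with the electron pair on C1 stabilised by donation from the ring nitrogen and the ring oxygen. The forecaster reasoned that the imine would still be the much more stable tautomer and that the step would run strongly uphill. The hydrogen would have to cross a three-centre geometry bonded partly to C1 and partly to N9. The forecaster mistakenly took the pi electrons of the carbon-nitrogen bond to reorganise into the new lone pair on C1 in the same passage, whereas they end up as the lone pair on N9, and the pair on C1 is a sigma pair in the ring plane. The forecaster concluded that the transition state should therefore be late and should resemble the carbene. It expected C1-H1 to change before N9-H1, since it judged the reorganisation to start at the carbon end. The forecaster pictured both changes in one passage over a single saddle point with no intermediate. The forecaster reasoned that the barrier should be the energy of the uphill step plus an intrinsic cost of the shift.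

Following the path calls for a common footing. What follows is electronic energy at B3LYP-D3(BJ)/def2-SVP in the gas phase wherever nothing else is named, with each barrier counted from the minimum at the reactant end of the path. Bond orders are Wiberg bond orders in the IAO basis. Two things are to be read at each point of the path: how H1 stands between N9 and C1, and what energy that arrangement costs. The atom to watch is H1, through its two distances and two bond orders. At 9% of the stretch of the path in which the bonds change the electronic energy at B3LYP-D3(BJ)/def2-SVP in the gas phase is 52.9 kcal/mol above the minimum at the reactant end of the path, with N9-H1 at 1.58 Å (bond order 0.08), C1-H1 at 1.15 Å (0.83).

Where on the path does the highest point stand? The transition state comes at 44% of the stretch of the path in which the bonds change. Reaching the transition state means crossing a barrier of 70.8 kcal/mol in electronic energy above the minimum at the reactant end of the path at B3LYP-D3(BJ)/def2-SVP in the gas phase. Beside it stands a barrier of 69.4 kcal/mol in electronic energy above the minimum at the reactant end of the path at ωB97M-V/def2-TZVP//B3LYP-D3(BJ)/def2-SVP in the gas phase. The blind forecast of 72.0 kcal/mol for the barrier in electronic energy above the minimum at the reactant end of the path at B3LYP-D3(BJ)/def2-SVP in the gas phase came out 1.2 kcal/mol too high, which counts as a hit. The blind forecast that the transition state would be late does not hold: judged by how far the bond changes have come, the transition state is central.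

Next come the two bonds to H1 at the saddle point. C1-H1 and N9-H1 are about equally far along at the transition state. At what point of the path does each of them reach the middle of its change? C1-H1 reaches half of its change at 46% of the stretch of the path in which the bonds change, and N9-H1 reaches half of its change at 49% of that stretch. As to the sequence, the blind forecast that C1-H1 would change before N9-H1 along the path stays open: the calculation does not settle it. The forecast that the path would run in one stage holds: the path runs in one stage.

The same two bonds are the ones to read once the saddle point lies behind. At 91% of the stretch of the path in which the bonds change the electronic energy at B3LYP-D3(BJ)/def2-SVP in the gas phase is 47.8 kcal/mol above the minimum at the reactant end of the path, with N9-H1 at 1.05 Å (bond order 0.82), C1-H1 at 1.64 Å (0.07). At 91% of that stretch the path is not yet at its end: the energy there lies 22.3 kcal/mol above the minimum at the product end of the path. The whole step carries a reaction energy of 25.5 kcal/mol in electronic energy between the minima at the two ends of the path at B3LYP-D3(BJ)/def2-SVP in the gas phase.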